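`CCC[C:1]#[N+:8][S-:5].CCS[CH:2]=[CH2:9]`

Which bonds change in this step, and what margin do I keep on a further step of its class?

Let us begin with the groups as drawn: a propyl chain sits on C1, an ethylthio group sits on C2, and the neighbouring carbon C9 carries two hydrogens. The whole reaction reads `CCC[C:1]#[N+:8][S-:5].CCS[CH:2]=[CH2:9]>>CCC[C:1]1=[N:8][S:5][CH2:9][C@@H:2]1SCC`.

The step drawn here, read from left to right, is a 1,3-dipolar cycloaddition of a nitrile sulfide to an alkene.

The left side holds two molecules. In `CCC[C:1]#[N+:8][S-:5]` the propyl chain ends at C1, which is triple-bonded to N8, and N8 is bonded to S5; N8 carries a formal positive charge and S5 a formal negative charge. In `[CH2:9]=[CH:2]SCC` C2 carries the ethylthio sulfur and one hydrogen, and it is double-bonded to C9, a methylene end. The right side holds one molecule, `CCC[C:1]1=[N:8][S:5][CH2:9][C@@H:2]1SCC`, a five-membered ring with one nitrogen and one sulfur in it, free of formal charges. Two bonds are new: C1-C2 joins the propyl-bearing carbon to the carbon with the ethylthio group, and S5-C9 joins the anionic sulfur to the methylene end. No bond breaks outright. C2-C9 drops to a single bond, and C1-N8, triple on the left, stands double on the right. C2 is drawn as a stereocentre, in one configuration.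

Both levels are run on one set of geometries, from B3LYP-D3(BJ)/def2-SVP; each reaction energy is taken between the separate, relaxed molecules of the two sides; the comparison is of electronic energies in the gas phase.

This step's reaction energy is -44.0 kcal/mol at B3LYP-D3(BJ)/def2-SVP and -39.2 kcal/mol at B3LYP-D3(BJ)/def2-TZVP; the shift is +4.8 kcal/mol.

In this class, with 792 steps counted, the shift has a median of +3.6 kcal/mol, eight of ten from +2.7 kcal/mol to +4.7 kcal/mol; among those counted, this step lies over that span.

As to a further step of the class, add 3.6 kcal/mol to its reaction energy at B3LYP-D3(BJ)/def2-SVP to estimate the one at B3LYP-D3(BJ)/def2-TZVP; 1.1 kcal/mol is the margin, that span's farthest reach from its median; it is the shift's spread that the margin measures: how near either level comes to the true value is another matter.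

Worked on this step, -44.0 kcal/mol plus 3.6 kcal/mol makes -40.4 kcal/mol; at B3LYP-D3(BJ)/def2-TZVP the calculation gives -39.2 kcal/mol, 1.2 kcal/mol away, outside the margin. On the same geometries the more reliable ωB97M-V/def2-TZVP gives this step a reaction energy of -49.2 kcal/mol.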